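Notes to self, starting with what stands around the reacting atoms in `CC(C)(C)[C@H]1[C@H]([N+](=O)[O-])[C@@H:5]2[CH:7]=[N:8][C@H:9]1[N:3]=[N:1]2>>CC(C)(C)[C@H]1[C@H]([N+](=O)[O-])[CH:5]=[CH:7][N:8]=[CH:9]1.[N:1]#[N:3]`: C5 and C9 each carry one hydrogen, C5 is bonded to the ring carbon with the nitro group, and C9 is bonded to the ring carbon with the tert-butyl group. As drawn, from left to right, this step is a retro-Diels-Alder loss of dinitrogen from the bicyclic adduct of an azine and an alkene.

The left side is one molecule, bicyclic, with C5 and C9 as its bridgeheads. Three bridges of two atoms each run between them: N1 and N3; C7 and N8; and the two adjacent carbons with the nitro and tert-butyl groups. Any two bridges plus the bridgeheads make a six-membered ring, giving three such rings in the drawing. On the left, C5 has four neighbours: N1, C7, the nitro-bearing carbon and its hydrogen. C9 also has four: N3, N8, the carbon with the tert-butyl group and its hydrogen.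

The right side is two molecules: dinitrogen, and a single six-membered ring with N8 as its one ring nitrogen. C5-N1 breaks, and N3-C9 breaks in the same step. N1-N3, drawn double on the left, is the triple bond of dinitrogen on the right. Inside the remaining ring, C5-C7 rises to a double bond, N8-C7 drops to a single bond, and C9-N8 rises to a double bond. C5 and C9 each end up with three neighbours, and N1 and N3 each have one.

Reaction energies are differences between the separate, relaxed molecules of the two sides; electronic energies in the gas phase are used throughout; the geometries come from B3LYP-D3(BJ)/def2-SVP and stay the same at both levels. For this step the calculation gives a reaction energy of -36.2 kcal/mol at M06-2X/def2-TZVP and of -34.0 kcal/mol at ωB97M-V/def2-TZVP: the reaction energy shifts by +2.2 kcal/mol. Among the 538 steps counted for this class, the same change of level shifts the reaction energy by +2.1 kcal/mol in the median, by +1.8 kcal/mol to +2.5 kcal/mol in eight of ten; among those counted, this step lies inside that span. As to a further step of the class, add 2.1 kcal/mol to the value at M06-2X/def2-TZVP, and the result estimates its reaction energy at ωB97M-V/def2-TZVP, with a margin of 0.4 kcal/mol (how far the span above reaches from its median); it is the shift's spread that the margin measures: how near either level comes to the true value is another matter. This step by the rule: -36.2 kcal/mol plus 2.1 kcal/mol comes to -34.1 kcal/mol; at ωB97M-V/def2-TZVP the calculation gives -34.0 kcal/mol, 0.1 kcal/mol away, inside the margin.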